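Take `C#[C:4][O:3][N:6]=[CH2:9]>>C#[C:4][N+:6]([O-:3])=[CH2:9]`, where N6-C4 has to form and O3-C4 has to break: how far does the computed barrier of this step depend on the method, and what should I allow for on a next step of its kind?

A class here gathers steps in which the same bonds change; in this step a carbon-nitrogen bond forms and a carbon-oxygen bond breaks; its fellow members are steps that start from one molecule, from two public data sets, recomputed here. The sorting looks at the changing bonds and at which of them share an atom, at nothing beyond in the molecule; the members hold up to 10 non-hydrogen atoms.

Start with the reactant, an uncharged open chain of five heavy atoms. At one end stands a terminal alkyne: a carbon bearing one hydrogen, triply bonded to C4. C4 carries no hydrogen, and its one single bond goes to O3. O3 is joined by a single bond to N6, and N6 carries a double bond to C9, a methylene end with two hydrogens. The only neighbours of N6 are O3 and C9. In this step O3-C4 breaks and N6-C4 forms, and the ethynyl group passes from O3 to N6. At the saddle point C4, O3 and N6 form a ring of three atoms, and C9 lies outside it. The product is a nitrone: through the new N6-C4 bond, N6 now bears the ethynyl group and a formal positive charge, and O3, bonded to N6 alone, bears a formal negative charge.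

Counted from the minimum at the reactant end of the path: electronic energies, gas phase, geometries from B3LYP-D3(BJ)/def2-SVP throughout. Between M06-2X/def2-TZVP and ωB97M-V/def2-TZVP this step's barrier moves by -0.3 kcal/mol: from 61.6 kcal/mol to 61.3 kcal/mol. For that change the class's median is -2.3 kcal/mol over 120 steps computed alike; eight of ten lie between -3.1 kcal/mol and -0.2 kcal/mol; this step lies inside that span. To estimate the barrier at ωB97M-V/def2-TZVP of a next step computed alike, take its barrier at M06-2X/def2-TZVP, add the median of the class and keep 2.1 kcal/mol as allowance; eight of ten or more of the counted steps lay inside. 0.3 kcal/mol is this step's miss with nothing added, 2.0 kcal/mol its miss with the median added (61.6 kcal/mol gives 59.3 kcal/mol, against 61.3 kcal/mol at ωB97M-V/def2-TZVP); the second is within the allowance; here the barrier at M06-2X/def2-TZVP taken as it is lies nearer than the sum. This step is itself among the 120 steps counted.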